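The question is how high the barrier of this step stands, and which number the word barrier names: `N#CC[C:4](CC#N)=[S+:2][O-:8].FC(F)(F)C[C:6]#[CH:3]>>N#CC[C:4]1(CC#N)[S:2][O:8][C:6](CC(F)(F)F)=[CH:3]1`.

Two cyanomethyl groups sit on C4, the sulfine carbon, which is double-bonded to the positively charged sulfur S2, and S2 carries the negatively charged oxygen O8. In the other molecule, C6 is the internal alkyne carbon and bears a trifluoroethyl group, and C3 is the terminal alkyne carbon and bears a hydrogen. As drawn, from left to right, this step is a 1,3-dipolar cycloaddition of a sulfine (a thiocarbonyl oxide) to an alkyne. As drawn, C4-C3 forms, O8-C6 forms, C4-S2 drops to a single bond and C3-C6 drops from a triple to a double bond, so the product has a ring of five atoms: C4, S2, O8, C6 and C3.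

From the structures one would expect the two cyanomethyl groups on C4 to raise the barrier a little above that of a bare sulfine. The trifluoroethyl group on C6 was expected to lower the alkyne orbitals weakly. The forecaster argued that an alkyne would be a poorer partner than an alkene, since its pi bonds should be harder to distort. A barrier somewhat above that of a typical activated alkene was expected. The forecaster reasoned that two pi bonds would give way to two new single bonds and that the charge separation of the sulfine would vanish. It expected a net release of energy that a weak sulfur-oxygen bond in the ring and an unconjugated new alkene would trim.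

Barriers are counted from the separated molecules; unless something else is named they are given in electronic energy, in the gas phase, at ωB97M-V/def2-TZVP//B3LYP-D3(BJ)/def2-SVP. The calculation gives a 19.9 kcal/mol barrier in electronic energy above the separated molecules at ωB97M-V/def2-TZVP//B3LYP-D3(BJ)/def2-SVP in the gas phase. On the height of this saddle point, the blind forecast of 18.0 kcal/mol for the barrier in electronic energy above the separated molecules at ωB97M-V/def2-TZVP//B3LYP-D3(BJ)/def2-SVP in the gas phase lies 1.9 kcal/mol under the calculated value and counts as a hit.

The same saddle point can be quoted in other kinds of energy. Zero-point energy is the vibrational energy that a molecule keeps at absolute zero. With it included, the saddle point carries a 20.4 kcal/mol barrier in electronic energy with zero-point energy above the separated molecules at ωB97M-V/def2-TZVP//B3LYP-D3(BJ)/def2-SVP in the gas phase. Enthalpy comes next, with a 20.1 kcal/mol barrier in enthalpy above the separated molecules at ωB97M-V/def2-TZVP//B3LYP-D3(BJ)/def2-SVP in the gas phase. The harmonic treatment of free energy brings a 33.3 kcal/mol barrier in free energy (harmonic, 1 atm) above the separated molecules at ωB97M-V/def2-TZVP//B3LYP-D3(BJ)/def2-SVP in the gas phase. Treating the low modes after Grimme brings a 34.5 kcal/mol barrier in free energy (low modes after Grimme, 1 atm) above the separated molecules at ωB97M-V/def2-TZVP//B3LYP-D3(BJ)/def2-SVP in the gas phase. A change of standard state brings a 31.4 kcal/mol barrier in free energy (harmonic, 1 M) above the separated molecules at ωB97M-V/def2-TZVP//B3LYP-D3(BJ)/def2-SVP in the gas phase. The low-mode treatment at that same standard state brings a 32.6 kcal/mol barrier in free energy (low modes after Grimme, 1 M) above the separated molecules at ωB97M-V/def2-TZVP//B3LYP-D3(BJ)/def2-SVP in the gas phase.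

The geometries can stay while the method changes. Turning to the level of theory, the barrier in electronic energy above the separated molecules in the gas phase, always with the saddle point and the minima on both sides as optimised at B3LYP-D3(BJ)/def2-SVP, comes to 10.2 kcal/mol at B3LYP-D3(BJ)/def2-SVP, 13.0 kcal/mol at M06-2X/6-31G(d), 20.5 kcal/mol at M06-2X/def2-TZVP, 9.9 kcal/mol at PBE0-D3(BJ)/def2-SVP and 19.9 kcal/mol at ωB97M-V/def2-TZVP. Measured against the geometry's own level, in electronic energy in the gas phase, the change from B3LYP-D3(BJ)/def2-SVP to M06-2X/6-31G(d)//B3LYP-D3(BJ)/def2-SVP raises the barrier, counted from the separated molecules, by 2.8 kcal/mol. Taking the same functional with its other basis set, in electronic energy in the gas phase, the change from B3LYP-D3(BJ)/def2-SVP to M06-2X/def2-TZVP//B3LYP-D3(BJ)/def2-SVP raises the barrier, counted from the separated molecules, by 10.3 kcal/mol. For the remaining level, in electronic energy in the gas phase, the change from B3LYP-D3(BJ)/def2-SVP to PBE0-D3(BJ)/def2-SVP//B3LYP-D3(BJ)/def2-SVP moves the barrier, counted from the separated molecules, by 0.3 kcal/mol, which counts as about the same.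

The step ends in the five-membered ring. The path has a reaction energy in electronic energy between the minima at the two ends of the path at ωB97M-V/def2-TZVP//B3LYP-D3(BJ)/def2-SVP in the gas phase that comes to -48.5 kcal/mol. The same path has a reaction energy in electronic energy between the minima at the two ends of the path at B3LYP-D3(BJ)/def2-SVP in the gas phase that comes to -56.6 kcal/mol. The two sides have a reaction energy in electronic energy between the separate, relaxed molecules of the two sides at ωB97M-V/def2-TZVP//B3LYP-D3(BJ)/def2-SVP in the gas phase that comes to -55.8 kcal/mol. The blind forecast of -37.0 kcal/mol for the reaction energy in electronic energy between the separate, relaxed molecules of the two sides at ωB97M-V/def2-TZVP//B3LYP-D3(BJ)/def2-SVP in the gas phase lies 18.8 kcal/mol over the calculated value.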